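`FC(F)(F)[C:7]([CH:6]=[CH2:9])=[CH2:5].CC/[CH:4]=[N:2]/C`

Start with what sits where. The trifluoromethyl group hangs on C7, an inner carbon of the diene, right next to the methylene end C5; the other inner carbon, C6, leads to the second methylene end, C9. On the imine, C4 carries an ethyl group and one hydrogen, and N2 carries a methyl group.

The step as drawn: `FC(F)(F)[C:7]([CH:6]=[CH2:9])=[CH2:5].CC/[CH:4]=[N:2]/C>>CC[C@@H:4]1[CH2:9][CH:6]=[C:7](C(F)(F)F)[CH2:5][N:2]1C`

The step drawn here, read from left to right, is a hetero-Diels-Alder reaction of a diene with a heterodienophile.

Reading the drawing, C9-C4 forms at one end and C5-N2 forms at the other. C6-C7 rises to a double bond, while C4-N2, C9-C6 and C7-C5 each drop to a single bond. The product is a six-membered ring holding N2. The saddle point in question is the endo one, and its reacting atoms form a ring of six atoms.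

The forecaster reasoned that the trifluoromethyl group would make the diene a poorer donor. A neutral imine should be only a moderate partner for it. The forecaster expected the ethyl group on C4 to get in the way at C9-C4. It expected a barrier above that of an ordinary diene with an activated alkene. The forecaster reasoned that trading two pi bonds for two sigma bonds would drive the reaction. It thought a new carbon-nitrogen sigma bond would release somewhat less than in the all-carbon case. It judged an alkene carbon a comfortable place for the trifluoromethyl group.

How high is the climb? The setting, unless another is named: electronic energy, ωB97M-V/def2-TZVP//B3LYP-D3(BJ)/def2-SVP, the gas phase, with a barrier measured from the separated molecules. The calculation finds a barrier of 22.8 kcal/mol in electronic energy above the separated molecules at ωB97M-V/def2-TZVP//B3LYP-D3(BJ)/def2-SVP in the gas phase. The blind forecast of 28.0 kcal/mol for the barrier in electronic energy above the separated molecules at ωB97M-V/def2-TZVP//B3LYP-D3(BJ)/def2-SVP in the gas phase came out 5.2 kcal/mol too high.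

That saddle point can be quoted in several kinds of energy, and the bare electronic one is only the starting place. Next in line is zero-point energy, with a barrier of 24.5 kcal/mol in electronic energy with zero-point energy above the separated molecules at ωB97M-V/def2-TZVP//B3LYP-D3(BJ)/def2-SVP in the gas phase.

The enthalpy of activation is the heat content of the transition state minus that of the separated reactants, with vibrations and thermal motion included. For this step the calculation has a barrier of 23.9 kcal/mol in enthalpy above the separated molecules at ωB97M-V/def2-TZVP//B3LYP-D3(BJ)/def2-SVP in the gas phase.

Moving on to free energy brings a barrier of 36.6 kcal/mol in free energy (harmonic, 1 atm) above the separated molecules at ωB97M-V/def2-TZVP//B3LYP-D3(BJ)/def2-SVP in the gas phase. Treating the low modes after Grimme gives a barrier of 37.8 kcal/mol in free energy (low modes after Grimme, 1 atm) above the separated molecules at ωB97M-V/def2-TZVP//B3LYP-D3(BJ)/def2-SVP in the gas phase. The other standard state comes with a barrier of 34.7 kcal/mol in free energy (harmonic, 1 M) above the separated molecules at ωB97M-V/def2-TZVP//B3LYP-D3(BJ)/def2-SVP in the gas phase. With the low modes after Grimme, that state shows a barrier of 35.9 kcal/mol in free energy (low modes after Grimme, 1 M) above the separated molecules at ωB97M-V/def2-TZVP//B3LYP-D3(BJ)/def2-SVP in the gas phase.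

Now to where the step leads. The path closes on a reaction energy that comes to -32.9 kcal/mol in electronic energy between the minima at the two ends of the path at ωB97M-V/def2-TZVP//B3LYP-D3(BJ)/def2-SVP in the gas phase. The same minima show a reaction energy that comes to -32.3 kcal/mol in electronic energy between the minima at the two ends of the path at B3LYP-D3(BJ)/def2-SVP in the gas phase. The separate molecules show a reaction energy that comes to -35.7 kcal/mol in electronic energy between the separate, relaxed molecules of the two sides at ωB97M-V/def2-TZVP//B3LYP-D3(BJ)/def2-SVP in the gas phase. The blind forecast of -36.0 kcal/mol for the reaction energy in electronic energy between the separate, relaxed molecules of the two sides at ωB97M-V/def2-TZVP//B3LYP-D3(BJ)/def2-SVP in the gas phase came out 0.3 kcal/mol too low, which counts as a hit.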